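Which bonds have to be made and broken in `O=[N+]([O-])c1cccc([N+:4]([CH-:7][CH:1]=[CH2:5])=[CH2:9])c1>>O=[N+]([O-])c1cccc([N:4]2[CH:7]=[CH:1][CH2:5][CH2:9]2)c1`?

As drawn, from left to right, this step is a 1,5-electrocyclisation of a C-vinyl azomethine ylide.

One new bond has to be made, C9-C5, and the drawing shows no bond that breaks outright. Three further bonds change their drawn order: N4-C9 drops to a single bond, C1-C5 drops to a single bond, and C7-C1 rises to a double bond.

The molecule on the left is an open chain of five heavy atoms, running C9, N4, C7, C1, C5, with a double bond at each end. C5 and C9 are its two methylene ends, each with two hydrogens, and these are the two atoms that join. C7 and C1 carry one hydrogen each. N4 bears a formal positive charge and C7 a formal negative charge, which leaves the molecule neutral overall. N4 also carries a benzene ring, with a nitro group meta to N4.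

The molecule on the right is a five-membered ring of one nitrogen and four carbons, closed by C9-C5. The formal charges at N4 and C7 are gone, and N4 is a neutral ring nitrogen. C5 and C9 are now adjacent methylene groups of that ring.

A single level serves throughout, B3LYP-D3(BJ)/def2-SVP in the gas phase, for geometries and harmonic frequencies too; the two reaction energies told here are taken between the reactant and the product, each at its lowest located minimum, as the product side's energy less the reactant side's; in this class one molecule becomes another; 298.15 K, every species an ideal gas at 1 atm. A correction of +2.8 kcal/mol leads from this step's reaction energy of -45.4 kcal/mol in electronic energy to -42.6 kcal/mol in free energy. By itself the entropy term is +0.8 kcal/mol: no molecule is gained or lost, so little free motion is traded for vibration or back; the remaining +2.0 kcal/mol of the correction comes from zero-point energy and thermal enthalpy. Over all 14,077 computed steps in which one molecule becomes another, whatever their class, none larger than 26 non-hydrogen atoms, around a median of 0.0 kcal/mol, four in five of the corrections lie from -1.7 kcal/mol to +2.8 kcal/mol; without a class to go by, the estimate is the electronic reaction energy itself, give or take 2.8 kcal/mol. Among 124 counted steps of this class the median correction is +2.7 kcal/mol; +2.1 kcal/mol to +3.2 kcal/mol holds four in five; this step's own correction lies inside that range. Knowing the class sharpens the estimate: add 2.7 kcal/mol to the electronic reaction energy of a further step to reach the one in free energy, margin 0.6 kcal/mol, as far as that range reaches from the median; what the margin covers is the correction's spread, not the error of a reaction energy. Worked on this step, the rule by the count of molecules keeps -45.4 kcal/mol; computed: -42.6 kcal/mol; 2.8 kcal/mol apart, inside the count's margin of 2.8 kcal/mol. The class's rule, worked likewise: -45.4 kcal/mol plus 2.7 kcal/mol gives -42.7 kcal/mol, 0.1 kcal/mol from the computed -42.6 kcal/mol, inside the class's margin of 0.6 kcal/mol; on this step the class's rule is the closer of the two.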